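`[H]\[N:3]=[N:1]/[C:5](N)=[C:9](N)\[CH:8]=[N:4]/[H]>>N[C@@:9]12[NH:4][C@@H:8]1[N:1]([NH-:3])[C:5]2=[NH2+]` Of the two new bonds in this drawing, the one from the imine carbon to the inner nitrogen of the diazene group and the one from the imine nitrogen to the neighbouring amino-bearing alkene carbon, which has come furthest at the transition state? The reactant `[H]\[N:3]=[N:1]/[C:5](N)=[C:9](N)\[CH:8]=[N:4]/[H]` is an open chain: a diamino-substituted alkene with a diazene group at one carbon and an imine group at the other. The product `N[C@@:9]12[NH:4][C@@H:8]1[N:1]([NH-:3])[C:5]2=[NH2+]` is a bicycle in which a three-membered ring and a four-membered ring share one edge. C9-N4 forms and C8-N1 forms; as drawn, nothing breaks.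

Reactant end of the path, transition state, product end: in that order, the Wiberg orders (IAO basis, at B3LYP-D3(BJ)/def2-SVP) of the bonds that change: C9-N4 0.04, 0.48, 0.90; C8-N1 0.01, 0.81, 0.89; C5-C9 1.48, 1.13, 0.95; C8-N4 1.93, 1.13, 1.00; N1-N3 1.83, 1.50, 1.40; as drawn, the bond from C5 to its amino nitrogen also changes, from single to double. C8-N1 closes the four-membered ring and C9-N4 closes the three-membered ring, and at the transition state C8-N1, which forms, has gone through 91% of its change in bond order, the most among the bonds that form or break, and C9-N4, which forms, through 51%, the least.

In e, and once more in the order reactant end of the path, transition state, product end, the labelled atoms bear these IAO charges, at B3LYP-D3(BJ)/def2-SVP: C5 0.08, 0.04, 0.01; C9 0.11, 0.15, 0.19; N4 -0.39, -0.60, -0.44; C8 0.03, 0.10, 0.05; N1 -0.12, 0.12, 0.12; N3 -0.28, -0.42, -0.48. N4 is the nitrogen of the imine group in the chain and the ring nitrogen of the three-membered ring in the bicycle, and of the three places it is at the transition state that N4 is most negative: by 0.21 e against the reactant end of the path, by 0.16 e against the product end. N1 is the diazene nitrogen attached to the alkene carbon, with the terminal N3 as its other neighbour, and among the labelled atoms N1 has become more positive by 0.24 e on the way to the transition state, more than any other. Signs left aside, there is more charge on the labelled atoms at the transition state than at the reactant end of the path or at the product end. The Wiberg orders of an atom's own changing bonds, summed at the reactant end of the path, then at the transition state, then at the product end: N4 (C9-N4 and C8-N4): 1.97, 1.61, 1.90, with its lowest value at the transition state; N1 (C8-N1 and N1-N3): 1.84, 2.31, 2.29, with a value at the transition state that is neither its lowest nor its highest by as much as 0.10. Lowest at the transition state, by 0.10 or more against both ends, in 95, neither lowest nor highest by that much in 5, highest in 0: that is how the sum of the orders of an atom's changing bonds stands in every 100 labelled atoms, in the steps computed for this set as this one was, that have two or more such bonds and are more negative at the transition state than at either end of the path; N4 is among the 95 with the lowest sum at the transition state. For the closure of both rings in the same step the calculation gives a barrier of 64.5 kcal/mol in electronic energy above the minimum at the reactant end of the path at ωB97M-V/def2-TZVP//B3LYP-D3(BJ)/def2-SVP in the gas phase.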